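The ketene `O=[C:8]=[CH:3]Cl` carries a chlorine and a hydrogen on C3. C3 is joined by a double bond to C8, the central carbon, which also holds a double-bonded oxygen. The aldehyde `COC(C[CH:5]=[O:4])OC` has a hydrogen on C5 and a double bond from C5 to O4. Next to C5 stands a methylene group, and this links C5 to a carbon bearing two methoxy groups. In the product `COC(C[C@H:5]1[O:4][C:8](=O)[C@H:3]1Cl)OC`, C5, C3, C8 and O4 make up a four-membered ring. The chlorine remains on C3, the side chain remains on C5, and C8 keeps its double-bonded oxygen outside the ring. Two bonds form in this step: C3-C5 and C8-O4. C3-C8 drops to a single bond, and C5-O4 drops to a single bond.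

The saddle point of this step and the minima on both sides were optimised at B3LYP-D3(BJ)/def2-SVP. Every other level enters as a single point on those geometries. How high is the barrier at the level of the geometry, and what do the other levels give for this saddle point? How far apart do the values lie? Barriers are counted from the separated molecules; unless something else is named they are given in electronic energy, in the gas phase, at B3LYP-D3(BJ)/def2-SVP. The step has a barrier of 13.8 kcal/mol in electronic energy above the separated molecules at B3LYP-D3(BJ)/def2-SVP in the gas phase. Of the single points, the calculation yields a barrier of 18.2 kcal/mol in electronic energy above the separated molecules at B3LYP/6-31G(d)//B3LYP-D3(BJ)/def2-SVP in the gas phase. Next comes a barrier of 11.9 kcal/mol in electronic energy above the separated molecules at PBE0-D3(BJ)/def2-SVP//B3LYP-D3(BJ)/def2-SVP in the gas phase. The series closes with a barrier of 14.1 kcal/mol in electronic energy above the separated molecules at PBE0-D3(BJ)/def2-TZVP//B3LYP-D3(BJ)/def2-SVP in the gas phase.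

Now the energy of the whole step, taken in the same order of levels. At the level of the geometry, the step has a -39.0 kcal/mol reaction energy in electronic energy between the separate, relaxed molecules of the two sides at B3LYP-D3(BJ)/def2-SVP in the gas phase. The first single point yields a -33.2 kcal/mol reaction energy in electronic energy between the separate, relaxed molecules of the two sides at B3LYP/6-31G(d)//B3LYP-D3(BJ)/def2-SVP in the gas phase. The second gives a -46.7 kcal/mol reaction energy in electronic energy between the separate, relaxed molecules of the two sides at PBE0-D3(BJ)/def2-SVP//B3LYP-D3(BJ)/def2-SVP in the gas phase. The third gives a -41.4 kcal/mol reaction energy in electronic energy between the separate, relaxed molecules of the two sides at PBE0-D3(BJ)/def2-TZVP//B3LYP-D3(BJ)/def2-SVP in the gas phase.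

What separates each single-point barrier from the barrier at the level of the geometry? For the first of these levels, set against B3LYP-D3(BJ)/def2-SVP, B3LYP/6-31G(d)//B3LYP-D3(BJ)/def2-SVP raises the barrier, counted from the separated molecules, by 4.4 kcal/mol, both in electronic energy in the gas phase. For the second, set against B3LYP-D3(BJ)/def2-SVP, PBE0-D3(BJ)/def2-SVP//B3LYP-D3(BJ)/def2-SVP lowers the barrier, counted from the separated molecules, by 1.9 kcal/mol, both in electronic energy in the gas phase. For the third, set against B3LYP-D3(BJ)/def2-SVP, PBE0-D3(BJ)/def2-TZVP//B3LYP-D3(BJ)/def2-SVP moves the barrier, counted from the separated molecules, by 0.3 kcal/mol, which counts as about the same, both in electronic energy in the gas phase.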